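`C[N:8](C)[C@@:6]1(CC=O)[N:3]=[N:7]1`

Which bonds have to be made and broken at C6, N3 and N7 in `C[N:8](C)[C@@:6]1(CC=O)[N:3]=[N:7]1>>C[N:8](C)[C:6]CC=O.[N:3]#[N:7]`?

The step drawn here, read from left to right, is a loss of dinitrogen from a diazirine to a carbene.

C6-N3 and C6-N7 break, and no new bond joins two atoms that stand apart on the left. The left side holds one molecule, a diazirine whose ring of three atoms consists of C6, N3 and N7, with N3 and N7 joined by a double bond. C6 is the ring carbon and carries two substituents outside the ring: a dimethylamino group, attached through N8, and a methylene group that bears an aldehyde group. The right side holds two molecules. One is dinitrogen, made of N3 and N7 joined by a triple bond. The other is the carbene, whose carbon C6 has two neighbours, N8 and the methylene carbon, with the aldehyde group at the end of the chain.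

Each reaction energy is taken between the separate, relaxed molecules of the two sides; electronic energies in the gas phase are used throughout; both levels are run on one set of geometries, from B3LYP-D3(BJ)/def2-SVP.

This step's reaction energy is -20.3 kcal/mol at M06-2X/def2-TZVP and -21.9 kcal/mol at ωB97M-V/def2-TZVP: a shift of -1.6 kcal/mol.

Within the class, over 107 counted steps, the median shift is -2.6 kcal/mol, with eight of ten between -2.9 kcal/mol and -1.8 kcal/mol; among those counted, this step lies over that span.

For a further step of this class, the estimate of the reaction energy at ωB97M-V/def2-TZVP is the value at M06-2X/def2-TZVP less 2.6 kcal/mol, allowing 0.8 kcal/mol, that span's farthest reach from its median; that margin is on the change of level alone.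

On this step: -20.3 kcal/mol less 2.6 kcal/mol gives -22.9 kcal/mol, against -21.9 kcal/mol at ωB97M-V/def2-TZVP, a gap of 1.0 kcal/mol, outside the margin.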